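Given the step `C[C:3](C)=[N:5][C:2](=O)[NH:1]C>>C[C:3](C)([N:5]=[C:2]=O)[NH:1]C`, which bonds change, and where does its barrier stand among steps of its class at two levels of calculation?

C3-N1 has to be made and N1-C2 has to be broken, while C3-N5 drops to a single bond and N5-C2 rises to a double bond. A class here gathers steps in which the same bonds change; in this step a carbon-nitrogen bond forms, a carbon-nitrogen bond breaks, a carbon-nitrogen single bond becomes a double bond and a carbon-nitrogen double bond becomes a single bond; its fellow members are steps that start from one molecule, from a public data set, recomputed here. Membership goes by the changing bonds and by which of them share an atom, not by what else the molecule bears; the largest member has 10 non-hydrogen atoms.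

The reactant is an open chain in which C2 is a carbonyl carbon, doubly bonded to its oxygen and singly bonded to both N1 and N5. N1 carries one hydrogen and a methyl group. N5 bears its double bond to C3, and C3 carries two methyl groups. The chain runs N1, C2, N5, C3, so its two ends are the atoms that the new bond joins. At the saddle point these four reacting atoms form a ring of four atoms. In the product, C3 is a saturated carbon bearing N1, N5 and its two methyl groups, and C2 is the carbon of an isocyanate group, doubly bonded to N5 and to its oxygen.

On geometries from B3LYP-D3(BJ)/def2-SVP throughout: electronic energies in the gas phase, with barriers from the minimum at the reactant end of the path. From B3LYP/def2-SVP to B3LYP-D3(BJ)/def2-SVP this step's barrier goes from 46.7 kcal/mol to 45.0 kcal/mol: by -1.7 kcal/mol. Eight of ten of the 116 steps of its class computed alike show a move between -2.3 kcal/mol and 0.0 kcal/mol, with a median of -0.7 kcal/mol: this step lies inside that span. A median move of -0.7 kcal/mol is less than the scatter around it: the allowance counts for more than the median; the barrier at B3LYP-D3(BJ)/def2-SVP of a next step computed alike is estimated by its barrier at B3LYP/def2-SVP with the class's median added, give or take 1.6 kcal/mol: the sum lay that near in eight of ten or more of the steps counted. Two distances for this step: 1.7 kcal/mol between its barriers at B3LYP/def2-SVP and at B3LYP-D3(BJ)/def2-SVP as they stand, 1.0 kcal/mol once the median is added (46.0 kcal/mol): the latter is within the allowance. The 116 steps counted include this step.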